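Start with what sits around the reacting atoms: `N#Cc1ccc(C[CH2:3][C:5](=O)[CH:7]=[N+:6]=[N-:9])cc1>>N#Cc1ccc(C[CH2:3][CH:7]=[C:5]=O)cc1.[N:6]#[N:9]`. C5 is a carbonyl carbon. On one side it carries C3, a methylene carbon of a short chain that runs out to a benzene ring with a cyano group opposite the chain. On the other side it carries C7, which bears one hydrogen and the diazo group made up of N6 and N9. On the right of the arrow, C3 sits on C7, and C5 is the central carbon of a ketene. The C3-C5 bond breaks, the C3-C7 bond forms, the C7-N6 bond breaks, and C5-C7 rises to a double bond. N6 and N9 leave as dinitrogen.

The step drawn here, read from left to right, is a Wolff rearrangement.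

The forecaster pictured the loss of nitrogen and the shift of C3 as one concerted event. The forecaster reasoned that a primary carbon such as C3 could not stabilize developing positive character well, so it should migrate with only moderate ease. The forecaster judged that the electron-poor cyanophenyl ring down the chain should have essentially no effect on the barrier. It reasoned that the hydrogen-bearing diazo carbon would make the loss of nitrogen neither especially easy nor hard. The forecaster concluded that the barrier should lie in the usual range for this shift in an unactivated diazoketone. For the overall energy, the forecaster expected a strongly downhill step. It reasoned that expelling dinitrogen should pay off through that molecule's exceptionally strong triple bond, and that the charge separation of the diazo group would be relieved.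

What does the calculation say about the climb? Unless something else is named, an energy here is an electronic energy at ωB97M-V/def2-TZVP on geometries from B3LYP-D3(BJ)/def2-SVP in the gas phase, and a barrier is counted from the reactant at its lowest located minimum. The calculation finds a barrier in electronic energy above the reactant at its lowest located minimum at ωB97M-V/def2-TZVP//B3LYP-D3(BJ)/def2-SVP in the gas phase that comes to 33.5 kcal/mol. The blind forecast of 31.0 kcal/mol for the barrier in electronic energy above the reactant at its lowest located minimum at ωB97M-V/def2-TZVP//B3LYP-D3(BJ)/def2-SVP in the gas phase was 2.5 kcal/mol too low.

The figure depends on the method used. Keeping the structures of the saddle point and of the minima on both sides as B3LYP-D3(BJ)/def2-SVP gave them, the barrier in electronic energy above the reactant at its lowest located minimum in the gas phase is 43.9 kcal/mol at B3LYP-D3(BJ)/def2-SVP, 48.9 kcal/mol at PBE0-D3(BJ)/def2-SVP, 37.8 kcal/mol at ωB97X-D/6-311+G(d,p), 44.6 kcal/mol at ωB97X-D/def2-SVP and 33.5 kcal/mol at ωB97M-V/def2-TZVP. Taking the methods one at a time, going from B3LYP-D3(BJ)/def2-SVP to PBE0-D3(BJ)/def2-SVP//B3LYP-D3(BJ)/def2-SVP, in electronic energy in the gas phase, raises the barrier, counted from the reactant at its lowest located minimum, by 5.1 kcal/mol. Next, going from B3LYP-D3(BJ)/def2-SVP to ωB97X-D/6-311+G(d,p)//B3LYP-D3(BJ)/def2-SVP, in electronic energy in the gas phase, lowers the barrier, counted from the reactant at its lowest located minimum, by 6.1 kcal/mol. In the third case, going from B3LYP-D3(BJ)/def2-SVP to ωB97X-D/def2-SVP//B3LYP-D3(BJ)/def2-SVP, in electronic energy in the gas phase, moves the barrier, counted from the reactant at its lowest located minimum, by 0.8 kcal/mol, which counts as about the same.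

Solvent comes in last, with four comparisons. Going from the gas phase to a conductor-like polarizable continuum model of acetonitrile at B3LYP-D3(BJ)/def2-SVP, in electronic energy, moves the barrier, counted from the reactant at its lowest located minimum, by 0.7 kcal/mol, which counts as about the same, and going from the gas phase to the SMD (solvation model based on density) continuum model of acetonitrile at B3LYP-D3(BJ)/def2-SVP, in electronic energy, moves the barrier, counted from the reactant at its lowest located minimum, by 0.0 kcal/mol, which counts as about the same. For the other solvent, going from the gas phase to a conductor-like polarizable continuum model of toluene at B3LYP-D3(BJ)/def2-SVP, in electronic energy, moves the barrier, counted from the reactant at its lowest located minimum, by 0.4 kcal/mol, which counts as about the same, and going from the gas phase to the SMD (solvation model based on density) continuum model of toluene at B3LYP-D3(BJ)/def2-SVP, in electronic energy, moves the barrier, counted from the reactant at its lowest located minimum, by 0.8 kcal/mol, which counts as about the same.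

That leaves where the step leads. The path shows a -21.5 kcal/mol reaction energy in electronic energy between the minima at the two ends of the path at B3LYP-D3(BJ)/def2-SVP in the gas phase. It also shows a -31.9 kcal/mol reaction energy in electronic energy between the minima at the two ends of the path at ωB97M-V/def2-TZVP//B3LYP-D3(BJ)/def2-SVP in the gas phase. The step has a -31.6 kcal/mol reaction energy in electronic energy between the separate, relaxed molecules of the two sides at ωB97M-V/def2-TZVP//B3LYP-D3(BJ)/def2-SVP in the gas phase. The blind forecast of -35.0 kcal/mol for the reaction energy in electronic energy between the separate, relaxed molecules of the two sides at ωB97M-V/def2-TZVP//B3LYP-D3(BJ)/def2-SVP in the gas phase was 3.4 kcal/mol too low.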